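Question: for the step `C[Si](C)(C)C[C:7](=O)[O:5]/[CH:8]=[N:4]/C>>C[Si](C)(C)C[C:7](=O)[N:4](C)[CH:8]=[O:5]`, how high is the barrier and what does the transition state look like?

The forecaster could see the drawn structures, the bonds that change, the level and the medium, and it could see no number of the calculation. In the drawn reactant O5 joins the carbonyl carbon C7 to C8, and C8 is double-bonded to N4, which carries a methyl group. C7 also carries the trimethylsilylmethyl group. In the drawn product N4 carries C7, C8 and the methyl group, and C8 is double-bonded to O5. The bond N4-C7 forms and O5-C7 breaks, while C8-O5 rises to a double bond and C8-N4 drops to a single bond. As drawn, from left to right, this step is a Mumm rearrangement.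

The forecaster pictured one event: attack of N4 on C7 with loss of O5-C7 through a cyclic arrangement of N4, C7, O5 and C8. The methyl group on N4 was thought to raise the nucleophilicity of nitrogen slightly. The forecaster judged that the silylmethyl group would hardly change the electrophilicity of C7. The forecaster concluded that nothing here would give strong acceleration. It reasoned that overlap between the nitrogen lone pair and the carbonyl pi system would be poor in so small a ring. The forecaster expected both changing bonds to be strongly stretched at the transition state and similar in length. It expected the new carbon-nitrogen bond to be a little longer than the partly broken carbon-oxygen bond. The forecaster reasoned that the bond types exchanged would come close to balancing. That balance should place the transition state near the middle of the path.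

The saddle point on the computed path has a single imaginary frequency of 365i cm-1. The forming bond has N4-C7 at 1.43 Å at the product end of the path and N4-C7 at 1.95 Å at the transition state. The forecast of 1.95 Å for N4-C7 is exactly the calculated value and counts as a hit. The breaking bond has O5-C7 at 1.41 Å at the reactant end of the path and O5-C7 at 1.83 Å at the transition state. The forecast of 1.85 Å for O5-C7 is 0.02 Å longer than the calculated value and counts as a hit.

The height of the barrier is the next matter. Barriers are counted from the minimum at the reactant end of the path; unless something else is named they are given in free energy (harmonic, 1 atm), in the gas phase, at ωB97M-V/def2-TZVP//B3LYP-D3(BJ)/def2-SVP. The barrier in free energy (harmonic, 1 atm) above the minimum at the reactant end of the path in the gas phase, always with the saddle point and the minima on both sides as optimised at B3LYP-D3(BJ)/def2-SVP, comes to 19.9 kcal/mol at B3LYP-D3(BJ)/def2-SVP, 19.3 kcal/mol at B3LYP/6-31G(d), 20.1 kcal/mol at PBE0-D3(BJ)/def2-SVP, 22.5 kcal/mol at ωB97X-D/def2-SVP and 21.2 kcal/mol at ωB97M-V/def2-TZVP. The blind forecast of 27.0 kcal/mol for the barrier in free energy (harmonic, 1 atm) above the minimum at the reactant end of the path at ωB97M-V/def2-TZVP//B3LYP-D3(BJ)/def2-SVP in the gas phase lies 5.8 kcal/mol over the calculated value.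

A surrounding continuum is the next question. Going from the gas phase to the SMD (solvation model based on density) continuum model of toluene at B3LYP-D3(BJ)/def2-SVP, in electronic energy, moves the barrier, counted from the reactant at its lowest located minimum, by 0.6 kcal/mol, which counts as about the same. Going from the gas phase to the SMD (solvation model based on density) continuum model of acetonitrile at B3LYP-D3(BJ)/def2-SVP, in electronic energy, moves the barrier, counted from the reactant at its lowest located minimum, by 0.5 kcal/mol, which counts as about the same. The step as a whole comes with a reaction energy of -18.4 kcal/mol in free energy (harmonic, 1 atm) between the minima at the two ends of the path at ωB97M-V/def2-TZVP//B3LYP-D3(BJ)/def2-SVP in the gas phase. At this level the step lies further downhill than the near balance that the forecaster expected of the bond types exchanged.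

What does the transition state look like in its bonds? By bond order is meant the Wiberg bond order in the IAO basis, by charge the IAO charge, at B3LYP-D3(BJ)/def2-SVP. The two bonds that form and break show a bond order of 0.39 for N4-C7 at the transition state and a bond order of 0.42 for O5-C7. The two bonds on C8 show a bond order of 1.34 for C8-O5 and a bond order of 1.60 for C8-N4.

Charges come next. The calculation pairs O5 with a charge of -0.33 e at the reactant end of the path with O5 with a charge of -0.45 e at the transition state. For the nitrogen it pairs N4 with a charge of -0.32 e at the reactant end of the path with N4 with a charge of -0.29 e at the transition state. The carbonyl carbon has C7 with a charge of 0.53 e at the reactant end of the path and C7 with a charge of 0.50 e at the transition state.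

The motion across the saddle point is the last thing to read. Of the stretching of the two forming and breaking bonds in the imaginary mode, N4-C7 makes up 38%, and of the stretching of the two forming and breaking bonds in the imaginary mode, O5-C7 makes up 62%. The calculation also assigns a synchronicity of 0.80 at the transition state.

How far along the path does the transition state stand? N4-C7 stands at 37% of its change in bond order at the transition state, and O5-C7 stands at 55% of its change in bond order. On average the two forming and breaking bonds stand at 46% of their change in bond order. The blind forecast that the transition state would be central holds: the transition state is central.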